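In `C[C@H:3]([CH:8]=[CH2:2])[CH2:9][C:6](c1ccccc1)=[CH2:5]>>C/[CH:3]=[CH:8]/[CH2:2][CH2:5][C:6](c1ccccc1)=[CH2:9]`, C3 carries a methyl group and C6 a phenyl group. C9 is the methylene carbon between them, C8 joins C3 to the methylene end C2, and C5 is the methylene end on C6. As drawn, from left to right, this step is a Cope rearrangement.

C2-C5 forms and C3-C9 breaks. C8-C3 rises to a double bond and C9-C6 rises to a double bond, while C2-C8 drops to a single bond and C6-C5 drops to a single bond. At the transition state the reacting atoms form a chair ring of six atoms.

The forecaster reasoned that the methyl group should keep the barrier near that of the unsubstituted parent or slightly below it. The forecaster thought that the phenyl group might stabilise the partly delocalised transition state. From the structures one would expect a barrier somewhat below the parent value. The forecaster reasoned that a monosubstituted terminal alkene should give way to an internal trans disubstituted alkene, and that the reaction should therefore run downhill.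

What follows is electronic energy at ωB97M-V/def2-TZVP on geometries from B3LYP-D3(BJ)/def2-SVP in the gas phase wherever nothing else is named, with each barrier counted from the reactant at its lowest located minimum. The calculation gives a 36.2 kcal/mol barrier in electronic energy above the reactant at its lowest located minimum at ωB97M-V/def2-TZVP//B3LYP-D3(BJ)/def2-SVP in the gas phase. The blind forecast of 31.0 kcal/mol for the barrier in electronic energy above the reactant at its lowest located minimum at ωB97M-V/def2-TZVP//B3LYP-D3(BJ)/def2-SVP in the gas phase was 5.2 kcal/mol too low.

With zero-point energy included, the step has a 36.0 kcal/mol barrier in electronic energy with zero-point energy above the reactant at its lowest located minimum at ωB97M-V/def2-TZVP//B3LYP-D3(BJ)/def2-SVP in the gas phase. As enthalpy, the climb comes out as a 35.3 kcal/mol barrier in enthalpy above the reactant at its lowest located minimum at ωB97M-V/def2-TZVP//B3LYP-D3(BJ)/def2-SVP in the gas phase. The free energy of the same saddle point gives a 37.3 kcal/mol barrier in free energy (harmonic, 1 atm) above the reactant at its lowest located minimum at ωB97M-V/def2-TZVP//B3LYP-D3(BJ)/def2-SVP in the gas phase. A change of standard state gives a 37.3 kcal/mol barrier in free energy (harmonic, 1 M) above the reactant at its lowest located minimum at ωB97M-V/def2-TZVP//B3LYP-D3(BJ)/def2-SVP in the gas phase.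

The treatment of low modes after Grimme gives each vibration an entropy between that of a harmonic oscillator and that of a free rotor, closer to the rotor the softer the vibration, while zero-point energy and enthalpy stay harmonic. That treatment yields a 36.9 kcal/mol barrier in free energy (low modes after Grimme, 1 atm) above the reactant at its lowest located minimum at ωB97M-V/def2-TZVP//B3LYP-D3(BJ)/def2-SVP in the gas phase. With the standard state changed, it yields a 36.9 kcal/mol barrier in free energy (low modes after Grimme, 1 M) above the reactant at its lowest located minimum at ωB97M-V/def2-TZVP//B3LYP-D3(BJ)/def2-SVP in the gas phase.

The next question is the level of theory. On the geometries optimised at B3LYP-D3(BJ)/def2-SVP, the saddle point's and those of the minima on both sides, the barrier in electronic energy above the reactant at its lowest located minimum in the gas phase comes to 29.8 kcal/mol at B3LYP-D3(BJ)/def2-SVP, 31.3 kcal/mol at B3LYP-D3(BJ)/def2-TZVP, 33.5 kcal/mol at M06-2X/def2-TZVP, 28.2 kcal/mol at PBE0-D3(BJ)/def2-TZVP and 36.2 kcal/mol at ωB97M-V/def2-TZVP. Taking these in turn, set against B3LYP-D3(BJ)/def2-SVP, B3LYP-D3(BJ)/def2-TZVP//B3LYP-D3(BJ)/def2-SVP raises the barrier, counted from the reactant at its lowest located minimum, by 1.5 kcal/mol, both in electronic energy in the gas phase. Likewise, set against B3LYP-D3(BJ)/def2-SVP, M06-2X/def2-TZVP//B3LYP-D3(BJ)/def2-SVP raises the barrier, counted from the reactant at its lowest located minimum, by 3.7 kcal/mol, both in electronic energy in the gas phase. In the same comparison, set against B3LYP-D3(BJ)/def2-SVP, PBE0-D3(BJ)/def2-TZVP//B3LYP-D3(BJ)/def2-SVP lowers the barrier, counted from the reactant at its lowest located minimum, by 1.5 kcal/mol, both in electronic energy in the gas phase.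

Continuum solvent models come last. Going from the gas phase to a conductor-like polarizable continuum model of acetonitrile at B3LYP-D3(BJ)/def2-SVP, in electronic energy, moves the barrier, counted from the reactant at its lowest located minimum, by 0.1 kcal/mol, which counts as about the same, and going from the gas phase to the SMD (solvation model based on density) continuum model of acetonitrile at B3LYP-D3(BJ)/def2-SVP, in electronic energy, lowers the barrier, counted from the reactant at its lowest located minimum, by 1.3 kcal/mol. Going from the gas phase to a conductor-like polarizable continuum model of toluene at B3LYP-D3(BJ)/def2-SVP, in electronic energy, moves the barrier, counted from the reactant at its lowest located minimum, by 0.1 kcal/mol, which counts as about the same, and going from the gas phase to the SMD (solvation model based on density) continuum model of toluene at B3LYP-D3(BJ)/def2-SVP, in electronic energy, lowers the barrier, counted from the reactant at its lowest located minimum, by 1.3 kcal/mol.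

The step leads to the product alkene. The path has a reaction energy of -2.2 kcal/mol in electronic energy between the minima at the two ends of the path at B3LYP-D3(BJ)/def2-SVP in the gas phase. It also has a reaction energy of -1.3 kcal/mol in electronic energy between the minima at the two ends of the path at ωB97M-V/def2-TZVP//B3LYP-D3(BJ)/def2-SVP in the gas phase. The step shows a reaction energy of -1.3 kcal/mol in electronic energy between the separate, relaxed molecules of the two sides at ωB97M-V/def2-TZVP//B3LYP-D3(BJ)/def2-SVP in the gas phase. The blind forecast of -4.0 kcal/mol for the reaction energy in electronic energy between the separate, relaxed molecules of the two sides at ωB97M-V/def2-TZVP//B3LYP-D3(BJ)/def2-SVP in the gas phase was 2.7 kcal/mol too low.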